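A forecaster was shown the structures of the two reactants and the product, the bonds that change, the level of theory, the medium and the question put, and it saw no number of the calculation. The reaction as drawn is `C1CC1[N+:4](=[CH2:9])[O-:5].COC(OC)[C:2]#[CH:6]>>COC(OC)[C:2]1=[CH:6][CH2:9][N:4](C2CC2)[O:5]1`. As drawn, from left to right, this step is a 1,3-dipolar cycloaddition of a nitrone to an alkyne. Partner A is `[CH2:9]=[N+:4]([O-:5])C1CC1`, which bears N4, O5 and C9, and partner B is `[CH:6]#[C:2]C(OC)OC`, which bears C2 and C6. In partner A, the methylene carbon C9 is double-bonded to N4, which carries a formal positive charge, the oxygen O5 with a formal negative charge, and a cyclopropyl ring. In partner B, the terminal carbon C6 holds one hydrogen and is triple-bonded to C2, and C2 bears the acetal carbon with its two methoxy groups. Two bonds form, C9-C6 and O5-C2, and they close a five-membered ring that holds O5, N4, C9, C6 and C2. C9-N4 drops to a single bond. C6-C2 is triple in partner B and double in the product. N4-O5 is drawn as a single bond on both sides. In the product, C9 is a ring methylene carbon between N4 and C6, and N4 carries the cyclopropyl ring beside O5.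

The forecaster mistook O5 for the less nucleophilic end of the dipole, though in a nitrone the oxygen is the more nucleophilic end, and it expected the acetal group on C2 to raise the cost of close approach. The forecaster concluded that C9-C6 should be the shorter of the two forming contacts at the transition state, and that O5-C2 should be the longer one. The forecaster judged partner B an unactivated alkyne and partner A a nitrone of the parent methylene type, and it reasoned from these two points to its figure for the barrier. The forecaster pictured the bending of the linear alkyne as incomplete at the saddle point, and it inferred an early transition state from this and from the forming distances it had in mind.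

The optimised saddle point carries a single imaginary frequency of 408i cm-1, and the path has a single stage. At the transition state the reacting atoms form a ring of five atoms. How close have the two new contacts come? The carbon-carbon contact shows C9-C6 measuring 2.14 Å at the transition state. The forecast of 2.22 Å for C9-C6 came out 0.08 Å too long, which counts as a hit. The carbon-oxygen contact shows O5-C2 measuring 2.15 Å. The forecast of 2.42 Å for O5-C2 came out 0.27 Å too long. The other end of the path brings C9-C6 measuring 1.51 Å at the product end of the path and O5-C2 measuring 1.36 Å. What does the motion through the saddle point involve? Of the stretching of the two forming bonds in the imaginary mode, C9-C6 makes up 69%.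

How far have the bonds come by this point? For this question, charges are IAO charges and bond orders are Wiberg bond orders in the IAO basis, at B3LYP-D3(BJ)/def2-SVP. At the saddle point, the bond order of C9-C6 at the transition state, 0.38, is larger than that of O5-C2, 0.29. The bonds inside the partners stand at a bond order of 1.38 for C9-N4 at the transition state, a bond order of 2.49 for C6-C2 and a bond order of 1.24 for N4-O5. Measured against the whole path, C9-C6 stands at 37% of its change in bond order, and O5-C2 stands at 27% of its change in bond order. On average the two forming bonds stand at 32% of their change in bond order, and the calculation has a synchronicity of 0.85 at the transition state. The blind forecast that the transition state would be early holds: this is an early transition state.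

The energies remain, and here the level is ωB97M-V/def2-TZVP//B3LYP-D3(BJ)/def2-SVP in the gas phase, energies are told in electronic energy and a barrier is measured from the separated molecules, save where something else is named. What do the frontier orbitals of the separate partners look like? Partner A has the HOMO of partner A at -6.1 eV at B3LYP-D3(BJ)/def2-SVP and the LUMO of partner A at -0.7 eV at B3LYP-D3(BJ)/def2-SVP. Partner B has the HOMO of partner B at -7.5 eV at B3LYP-D3(BJ)/def2-SVP and the LUMO of partner B at 0.7 eV at B3LYP-D3(BJ)/def2-SVP. The gap from the HOMO of partner A to the LUMO of partner B at B3LYP-D3(BJ)/def2-SVP, 6.8 eV, and the gap from the HOMO of partner B to the LUMO of partner A at B3LYP-D3(BJ)/def2-SVP, 6.7 eV, are about the same. Where do the two sides of the reaction lie? The step comes with a reaction energy of -52.8 kcal/mol between the separate, relaxed molecules of the two sides, in electronic energy at ωB97M-V/def2-TZVP//B3LYP-D3(BJ)/def2-SVP in the gas phase. What does it cost to bring the partners into the geometry of the saddle point? Distortion has its price: the electronic distortion energy of partner B at B3LYP-D3(BJ)/def2-SVP in the gas phase, 9.9 kcal/mol, is smaller than that of partner A, 12.2 kcal/mol. Set against this, the calculation has an electronic interaction energy of -17.6 kcal/mol between the two distorted partners at the transition state at B3LYP-D3(BJ)/def2-SVP in the gas phase. The 12.2 kcal/mol of electronic energy to distort partner A, the 9.9 kcal/mol of electronic energy to distort partner B and the electronic interaction energy of -17.6 kcal/mol between them add up to the barrier of 4.5 kcal/mol in electronic energy above the separated molecules at B3LYP-D3(BJ)/def2-SVP in the gas phase. The remaining number is the barrier itself, where the calculation gives a barrier of 10.4 kcal/mol above the separated molecules, in electronic energy at ωB97M-V/def2-TZVP//B3LYP-D3(BJ)/def2-SVP in the gas phase. The blind forecast of 15.5 kcal/mol for the barrier in electronic energy above the separated molecules at ωB97M-V/def2-TZVP//B3LYP-D3(BJ)/def2-SVP in the gas phase came out 5.1 kcal/mol too high.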